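The forecaster looked at `c1ccccc1N([C:1](=[O:8])[O:5][C:4](C)(C)[CH3:2])CCNc1c2c([nH]cn2)ncn1>>[CH2:2]=[C:4](C)C.c1[nH]c2c(n1)c(ncn2)NCCN([C:1]([OH:8])=[O:5])c1ccccc1` and reasoned that the carbonyl oxygen O8 would reach over and take the methyl hydrogen H2 from C2. In kind, the step is a loss of isobutene from a tert-butyl carbamate. In the reactant, O5 joins C4 to the carbonyl carbon C1, and C4 bears three methyl groups, one of them the C2 group that holds H2. One bond forms and two break: O8-H2 forms, while C4-O5 and C2-H2 break. In the products, C2 and C4 are the double bond of `C[C:4](=[CH2:2])C`, and O8 and H2 are the hydroxyl group of `[C:1](=[O:5])([OH:8])N(CCNc1c2nc[nH]c2ncn1)c1ccccc1`, where O5 is the carbonyl oxygen.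

The forecaster expected the C4-O5 bond to stretch well beyond any progress of the hydrogen transfer. It pictured a transition state like a tight ion pair, with a tert-butyl cation-like fragment against a carbamate anion-like fragment. The forecaster reasoned that three carbon substituents would stabilise the cation-like fragment. It thought the nitrogen lone pair would make O8 more basic than in a simple ester, which should lower the barrier slightly. The phenyl group on nitrogen was thought to compete for that lone pair and also to help carry the negative charge, so the net effect should be small. The forecaster assumed the distant ring system and its linker would be spectators. It judged that the barrier would carry the cost of charge separation in the gas phase. For the geometry, the forecaster expected H2 to be roughly in flight. It reasoned that H2 would sit somewhat closer to C2 than to O8, because the proton transfer would be the less advanced of the two changes. It also thought the strong basicity of O8 would keep the two distances similar.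

Now to the calculation. Energies and geometries stem from the neural network potential OrbMol v2. The potential was built to copy ωB97M-V in def2-TZVPD. Every electronic energy carries a correction from a small network trained on similar steps at the potential's target DFT level. Gas-phase electronic energy is meant, counted from the minimum on the reactant side. The step carries a barrier of 39.9 kcal/mol. The blind forecast of 39.0 kcal/mol for the barrier lay 0.9 kcal/mol too low. Beside it the calculation shows a reaction energy that comes to 9.8 kcal/mol between the path's two minima, the products lying together as one complex. The path was followed from a single initial conformer.

For the bonds, the Wiberg bond orders were taken from GFN2-xTB. The reactant has C4-O5 of length 1.47 Å at the path's start and a C2-H2 distance of 1.09 Å at the path's start. The transition state has C4-O5 at 2.21 Å at the transition state and a C4-O5 bond order of 0.20. Around C1 the saddle point shows a C1-O8 bond order of 1.37 and an O5-C1 bond order of 1.41, and C2 and C4 share a C4-C2 bond order of 1.35. The product `n1c2c(ncnc2[nH]c1)NCCN(c1ccccc1)[C:1](=[O:5])[OH:8]` has O8-H2 at 0.98 Å at the product end.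

That leaves the two contacts of H2 in the transition structure. On the oxygen side the computed structure shows an O8-H2 bond order of 0.26 in the transition state and an O8-H2 distance of 1.42 Å at the saddle point. The forecast of 1.35 Å for O8-H2 was 0.07 Å too short. On the carbon side stand a C2-H2 bond order of 0.55 and a C2-H2 distance of 1.24 Å in the transition structure. The forecast of 1.29 Å for C2-H2 came out 0.05 Å too long. Electronic energies include no zero-point energy, and a hydrogen moves in this step.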